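In the step as drawn, `c1c(c([c:8]c(c1)N(C(CN1C(/C(SC1=S)=C/c1oc(-c2ccc(Cl)cc2)cc1)=O)=O)C[CH:2]=[CH2:9])C#N)C(F)(F)F>>c1c(c([c:8]2c(c1)N(C(=O)CN1C(=S)S/C(C1=O)=C\c1oc(cc1)-c1ccc(Cl)cc1)C[CH:2][CH2:9]2)C#N)C(F)(F)F`, the radical carbon C8 is a ring carbon of the arene, between the carbon bearing the cyano group and the carbon bearing the amide nitrogen. The amide nitrogen also carries the allyl group, whose alkene carbons are C2, attached to the methylene next to nitrogen, and the terminal C9. The drawing shows an attack of an aryl radical on an allyl group that closes a six-membered ring. One bond has to form, C9-C8, and C9-C2 becomes single, which leaves the radical at C2.

From the structures one would expect a very reactive aryl radical and a strongly favourable exchange of an alkene pi bond for a carbon-carbon sigma bond. The forecaster reasoned that the transition state should lie early with a long forming bond. Attack at a terminal alkene carbon should be easy in itself. The forecaster thought that the tether would add the main cost. The allyl arm would have to swing over the ring edge to bring C9 up to C8. Freezing the rotors of that arm should add a further free-energy cost. The forecaster concluded that the tether should slightly tighten the forming bond.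

The computed geometries show C9-C8 of length 2.41 Å in the transition state, with C9-C2 of length 1.34 Å in the transition state. The forecast of 2.27 Å for C9-C8 ended up 0.14 Å too short. The alkene bond appears as C9-C2 measuring 1.33 Å in the path's first minimum and C9-C2 measuring 1.49 Å in the path's last minimum. The new ring carries C9-C8 measuring 1.51 Å in the path's last minimum.

What remains is the height of the climb and the energy balance of the step. The neural network potential OrbMol v2 yielded the coordinates and energies. For the energies, counting starts at the minimum on the reactant side, in gas-phase free energy (Grimme's treatment of low modes, at 298 K and 1 atm). The ring closure has a 1.6 kcal/mol barrier. The blind guess of 9.0 kcal/mol for the barrier turned out 7.4 kcal/mol too high. The balance of the step is a reaction energy that comes to -42.2 kcal/mol from start to end of the path. The path was traced from a single initial conformer. The potential imitates ωB97M-V/def2-TZVPD.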